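`COC(=O)[CH-:9][S@@+:7](C)[CH2:3][C:6](OC)=[CH2:5]>>COC(=O)[C@@H:9]([CH2:5][C:6](OC)=[CH2:3])[S:7]C`

`COC(=O)[CH-:9][S@@+:7](C)[CH2:3][C:6](c1ccoc1)=[CH2:5]>>COC(=O)[C@@H:9]([CH2:5][C:6](c1ccoc1)=[CH2:3])[S:7]C`

As drawn, from left to right, either reaction is a [2,3]-sigmatropic rearrangement of an allylic sulfonium or ammonium ylide.

Both reactions share one reacting core. The sulfur atom S7 has a formal positive charge and carries a methyl group, the carbon C9 and the methylene carbon C3. C9 has a formal negative charge and bears a methyl ester group and one hydrogen. C3 is joined to C6, and C6 is double-bonded to the terminal methylene carbon C5. Each reactant is a sulfonium ylide with an allyl chain on sulfur, and that chain runs through C3, C6 and C5. In both reactions the new bond C5-C9 forms and C3-S7 breaks, while C5-C6 drops to a single bond and C6-C3 rises to a double bond. The one group that is changed stands on C6: the methoxy member has a methoxy group there, attached through its oxygen, and the 3-furyl member has a 3-furyl group, attached through a ring carbon. The ring of the 3-furyl group has five atoms, one of them oxygen, and its point of attachment is a carbon that is not bonded to that oxygen. C6 is directly bonded to C5, where the new bond forms, and to C3, where the bond to sulfur breaks. In each product, C9 is a stereocentre bearing hydrogen, the ester group, S7 with its methyl group, and C5. S7 is a neutral sulfide sulfur, C5 is a methylene linking C9 to C6, and C3 is the terminal methylene of the new double bond.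

For either member a barrier is the height above the reactant at its lowest located minimum; every barrier below is an electronic energy at B3LYP-D3(BJ)/def2-SVP; one set of geometries, from the gas phase, serves both media; at 1.0 kcal/mol or less a gap counts as too close to call. The methoxy member comes to a barrier of 9.8 kcal/mol in the gas phase, the 3-furyl member to one of 10.5 kcal/mol: the two lie 0.7 kcal/mol apart, too close to call. The barriers in a conductor-like polarizable continuum model of acetonitrile are 9.4 kcal/mol for the methoxy member and 8.1 kcal/mol for the 3-furyl member; the gap is 1.3 kcal/mol, and the lower barrier is the 3-furyl member's. Set against the gas phase, the conductor-like model of acetonitrile moves the methoxy member's barrier by -0.4 kcal/mol and the 3-furyl member's by -2.4 kcal/mol; the 3-furyl member's barrier less the methoxy member's makes a gap of +0.7 kcal/mol before the change and of -1.3 kcal/mol after, a move of 2.0 kcal/mol. With 30 pairs of 38 reactions of this class counted, a single barrier moves by a median of 0.9 kcal/mol, the gap of a pair by a median of 0.8 kcal/mol, signs left aside; eight of ten gaps stay within 1.8 kcal/mol; where the gap is called in the gas phase, in 15 pairs, the order holds in the conductor-like model of acetonitrile in 10, turns in none and is too close to call in 5; this pair is among those counted. Should a further pair of this class come up, the gap in the conductor-like model of acetonitrile is usually found within 1.8 kcal/mol of the gap in the gas phase; the barriers themselves move somewhat further: 0.9 kcal/mol in the median against 0.8 kcal/mol, less than twice as far; none of these numbers says how accurate the continuum model is. For this pair the gap's move is 2.0 kcal/mol: beyond the 1.8 kcal/mol that covers eight cases of ten; in the gas phase the two are too close to call; in the conductor-like model of acetonitrile the 3-furyl member has the lower barrier.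

How often such an estimate holds was counted on some computed cases of the class; for further cases it may hold less often.

Outside that comparison, on the same geometries, the more reliable ωB97M-V/def2-TZVP gives gas-phase barriers of 19.4 kcal/mol for the methoxy member and 16.6 kcal/mol for the 3-furyl member. By those values the 3-furyl member has the lower barrier.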